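`[CH:4]#[N+:5][CH2-:6].Fc1ccc([C:7]#[CH:9])cc1`

Two bonds have to be made, C4-C9 and C6-C7, and none has to break. Let us put the whole reaction on the board and read it slowly: `[CH:4]#[N+:5][CH2-:6].Fc1ccc([C:7]#[CH:9])cc1>>Fc1ccc([C:7]2=[CH:9][CH:4]=[N:5][CH2:6]2)cc1`. The step drawn here, read from left to right, is a 1,3-dipolar cycloaddition of a nitrile ylide to an alkyne.

Take the left side, one partner at a time. In `[CH:4]#[N+:5][CH2-:6]` we have a chain of three atoms, C4, N5 and C6. C4 carries one hydrogen and is joined to N5 by a triple bond. N5 bears the formal positive charge. C6 is a methylene end, bonded to N5, and it bears the formal negative charge. The other partner, `[CH:9]#[C:7]c1ccc(F)cc1`, holds the triple bond C9-C7. C9 carries one hydrogen, and C7 bears the benzene ring, with the fluorine para to C7.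

Now the right side, `Fc1ccc([C:7]2=[CH:9][CH:4]=[N:5][CH2:6]2)cc1`. It holds a five-membered ring with one nitrogen in it. Each new bond joins an end of one partner to an end of the other: C4 goes to C9, and C6 goes to C7. C9-C7 is drawn double here, C4 and N5 are joined by a double bond, and N5-C6 is drawn single on both sides. C4, C9 and C6 all keep their hydrogens, and both formal charges of the left side are gone.

That is what the drawing gives us, and the rest is for the path to tell. We need two conventions on the board. For the bonds, by bond order is meant the Wiberg bond order in the IAO basis, by charge the IAO charge. Here the level is B3LYP-D3(BJ)/def2-SVP in the gas phase, energies are told in electronic energy and a barrier is measured from the complex of the two partners, save where something else is named.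

Let us walk the path from the reactant end. Where does the transition state lie? The transition state comes at 25% of the stretch of the path in which the bonds change. How far have the two forming bonds changed there? The two forming bonds have made 20% of their change in bond order at the transition state, on average: by that measure (under 40% early, over 60% late) it is early; where it lies on the way, in per cent of the stretch, is another measure. How high is the transition state? The climb comes out as a 10.7 kcal/mol barrier at B3LYP-D3(BJ)/def2-SVP in the gas phase, in electronic energy, above the complex of the two partners. Beside it stands a 12.7 kcal/mol barrier at ωB97M-V/def2-TZVP//B3LYP-D3(BJ)/def2-SVP in the gas phase, in electronic energy, above the complex of the two partners.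

The atoms to watch are C4 and C9, and C6 and C7. Once 25% of the stretch of the path in which the bonds change lies behind, the electronic energy at B3LYP-D3(BJ)/def2-SVP in the gas phase has come to 10.7 kcal/mol above the complex of the two partners; C4-C9 measures 2.33 Å (bond order 0.26), C6-C7 measures 2.55 Å (0.18). The path has a single stage.

We walk on along that path and look once more at C4-C9 and C6-C7. Once 99% of the stretch of the path in which the bonds change lies behind, the electronic energy at B3LYP-D3(BJ)/def2-SVP in the gas phase has come to 74.1 kcal/mol below the complex of the two partners; C4-C9 measures 1.51 Å (bond order 1.08), C6-C7 measures 1.63 Å (0.95). At 99% of that stretch the path is not yet at its end: the energy there lies 15.0 kcal/mol above the minimum at the product end of the path. The calculation arrives at a -89.1 kcal/mol reaction energy at B3LYP-D3(BJ)/def2-SVP in the gas phase, in electronic energy, between the minima at the two ends of the path.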